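Before I put any faith in a barrier, I look at what hangs on the reacting atoms. The azide `N#CC[N:6]=[N+:2]=[N-:1]` is a chain of three nitrogens. N6 at one end carries a cyanomethyl group, N2 sits in the middle with the formal positive charge, and N1 at the other end has the formal negative charge and bears no group. The alkyne `C[C:7]#[C:5]OC` has a methoxy group on C5 and a methyl group on C7.

Now the product `CO[c:5]1[n:1][n:2][n:6](CC#N)[c:7]1C`. Here N6 is bonded to C7 and N1 to C5, so the carbon with the methyl group ends up next to the nitrogen with the cyanomethyl group, and the carbon with the methoxy group ends up next to the bare nitrogen. Two new bonds form, N6-C7 and N1-C5. The product is a five-membered ring of three nitrogens and two carbons, and every atom of the two starting molecules is still there. The step drawn here, read from left to right, is a 1,3-dipolar cycloaddition of an azide to an alkyne.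

The saddle point and the minima on both sides were optimised at B3LYP-D3(BJ)/def2-SVP, and each other level below is a single point on those same geometries. Unless something else is named, an energy here is an electronic energy at B3LYP-D3(BJ)/def2-SVP in the gas phase, and a barrier is counted from the complex of the two partners. How high is the barrier to making those two bonds? How far does that number differ when the same geometries are taken to another level? And how much energy lies between the two ends of the path at each of these levels?

I take the other levels in turn: the two whose names begin like that of the geometry's own level, then the two with other names. Start at the top of that list. Going from B3LYP-D3(BJ)/def2-SVP to B3LYP/6-31G(d)//B3LYP-D3(BJ)/def2-SVP, in electronic energy in the gas phase, moves the barrier, counted from the complex of the two partners, by 0.7 kcal/mol, which counts as about the same. The next level keeps the name of the geometry's own level and changes the basis set. In the calculation, going from B3LYP-D3(BJ)/def2-SVP to B3LYP-D3(BJ)/def2-TZVP//B3LYP-D3(BJ)/def2-SVP, in electronic energy in the gas phase, raises the barrier, counted from the complex of the two partners, by 2.3 kcal/mol. Then come the two other names. Going from B3LYP-D3(BJ)/def2-SVP to M06-2X/def2-TZVP//B3LYP-D3(BJ)/def2-SVP, in electronic energy in the gas phase, raises the barrier, counted from the complex of the two partners, by 7.5 kcal/mol. The fourth single point completes the list, and here going from B3LYP-D3(BJ)/def2-SVP to ωB97X-D/def2-TZVP//B3LYP-D3(BJ)/def2-SVP, in electronic energy in the gas phase, raises the barrier, counted from the complex of the two partners, by 6.3 kcal/mol.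

Now the barriers themselves, in the same order. The reference for all of those shifts is a barrier in electronic energy above the complex of the two partners at B3LYP-D3(BJ)/def2-SVP in the gas phase that comes to 23.8 kcal/mol. The first single point has a barrier in electronic energy above the complex of the two partners at B3LYP/6-31G(d)//B3LYP-D3(BJ)/def2-SVP in the gas phase that comes to 24.5 kcal/mol. The second one has a barrier in electronic energy above the complex of the two partners at B3LYP-D3(BJ)/def2-TZVP//B3LYP-D3(BJ)/def2-SVP in the gas phase that comes to 26.1 kcal/mol. The third one has a barrier in electronic energy above the complex of the two partners at M06-2X/def2-TZVP//B3LYP-D3(BJ)/def2-SVP in the gas phase that comes to 31.3 kcal/mol. The fourth one has a barrier in electronic energy above the complex of the two partners at ωB97X-D/def2-TZVP//B3LYP-D3(BJ)/def2-SVP in the gas phase that comes to 30.1 kcal/mol.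

That leaves the product end of the path, in the same order of levels. The geometry's own level gives a reaction energy of -74.3 kcal/mol in electronic energy between the minima at the two ends of the path at B3LYP-D3(BJ)/def2-SVP in the gas phase. The first single point gives a reaction energy of -73.7 kcal/mol in electronic energy between the minima at the two ends of the path at B3LYP/6-31G(d)//B3LYP-D3(BJ)/def2-SVP in the gas phase. The second one gives a reaction energy of -67.9 kcal/mol in electronic energy between the minima at the two ends of the path at B3LYP-D3(BJ)/def2-TZVP//B3LYP-D3(BJ)/def2-SVP in the gas phase. The third one gives a reaction energy of -72.4 kcal/mol in electronic energy between the minima at the two ends of the path at M06-2X/def2-TZVP//B3LYP-D3(BJ)/def2-SVP in the gas phase. The fourth one gives a reaction energy of -75.4 kcal/mol in electronic energy between the minima at the two ends of the path at ωB97X-D/def2-TZVP//B3LYP-D3(BJ)/def2-SVP in the gas phase.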